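What sits at the reacting atoms? Read it off the drawing: `Cl[C:9]#[CH:5].C[B:1](Cl)[Cl:3]>>C[B:1](Cl)/[C:9](Cl)=[CH:5]\[Cl:3]`. As drawn, from left to right, this step is a haloboration of an alkyne, boron and the halogen adding to one side over four centres. In the alkyne `[CH:5]#[C:9]Cl`, C9 carries a chlorine atom and C5 carries a hydrogen, and a triple bond joins the two. In the boron compound `C[B:1](Cl)[Cl:3]`, B1 is a three-coordinate boron bearing a methyl group, a chlorine atom and Cl3, the chlorine that ends up on carbon. Four atoms take part: B1, Cl3, C9 and C5. Which bonds change? The C9-B1 bond forms, the B1-Cl3 bond breaks, and the C5-Cl3 bond forms. C9-C5 drops to a double bond. What is new at the end? In `C[B:1](Cl)/[C:9](Cl)=[CH:5]\[Cl:3]`, C9 bears boron beside its chlorine, and C5 bears Cl3 beside its hydrogen. The class here is one where two molecules meet at the saddle point; the barriers stand above the separated molecules, and B3LYP-D3(BJ)/def2-SVP supplied energies, geometries and harmonic frequencies, for ideal gases at 298.15 K, 1 atm each. The Gibbs free energy of activation is the electronic barrier plus the changes in zero-point energy and thermal enthalpy, plus the entropy term, which is minus the temperature times the change in entropy. For this step the calculation gives 18.8 kcal/mol in electronic energy and 31.1 kcal/mol in free energy: its correction is +12.3 kcal/mol. At the saddle point the two partners travel and tumble as one body; the free motion that is lost shows in the entropy term, +12.5 kcal/mol by itself. The class is counted over 87 steps: their median correction is +12.6 kcal/mol, and four in five of them fall between +11.2 kcal/mol and +13.9 kcal/mol; the step told here lies inside that range. The class's lesson for a further step: electronic barrier plus 12.6 kcal/mol for the barrier in free energy; a margin of 1.4 kcal/mol covered at least four in five counted steps. Applied here the rule yields 31.4 kcal/mol, the calculation 31.1 kcal/mol; that leaves 0.3 kcal/mol, which is inside the margin.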